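Start with the bonds, and read them off the drawing: `CCC[N+:8](=[CH2:6])[C-:1](C#N)[C:2](C)=[O:9]>>CCC[N:8]1[CH2:6][O:9][C:2](C)=[C:1]1C#N`. One new bond has to be made, C6-O9, and it joins the methylene carbon to the acyl oxygen. Now look at what the drawing does around that new bond. N8-C6 drops to a single bond. C2-O9 drops to a single bond as well. C1-C2 rises to a double bond. The reactant carries a positive charge on N8 and a negative charge on C1, and in the product every atom is neutral. That product holds a ring of five atoms, with the cyano group on its carbon-carbon double bond.

As drawn, from left to right, this step is a ring closure of an acyl azomethine ylide to a 4-oxazoline.

So what is open? How high is the saddle point on the way to the ring? And when you say "the barrier", which number do you mean, given that one saddle point can be quoted in several ways?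

You need a convention before any number. Unless the sentence names something else, read every energy as electronic energy at ωB97M-V/def2-TZVP on geometries from B3LYP-D3(BJ)/def2-SVP in the gas phase and every barrier as measured from the reactant at its lowest located minimum. The calculation gives this step a barrier of 7.5 kcal/mol at ωB97M-V/def2-TZVP//B3LYP-D3(BJ)/def2-SVP in the gas phase, in electronic energy, above the reactant at its lowest located minimum. That is the bare number, and the others start from it.

What happens when you stop treating the nuclei as standing still? Zero-point energy is the vibrational energy that a molecule holds even at absolute zero. With that term included, the step has a barrier of 7.6 kcal/mol at ωB97M-V/def2-TZVP//B3LYP-D3(BJ)/def2-SVP in the gas phase, in electronic energy with zero-point energy, above the reactant at its lowest located minimum. At B3LYP-D3(BJ)/def2-SVP in the gas phase, electronic energy with zero-point energy in place of electronic energy moves the barrier, counted from the reactant at its lowest located minimum, by 0.1 kcal/mol: the two values count as about the same.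

What comes next? Enthalpy, and there you read a barrier of 7.1 kcal/mol at ωB97M-V/def2-TZVP//B3LYP-D3(BJ)/def2-SVP in the gas phase, in enthalpy, above the reactant at its lowest located minimum. And free energy? It brings a barrier of 8.4 kcal/mol at ωB97M-V/def2-TZVP//B3LYP-D3(BJ)/def2-SVP in the gas phase, in free energy (harmonic, 1 atm), above the reactant at its lowest located minimum. How are the low modes handled? Treat them the other way and you find a barrier of 8.1 kcal/mol at ωB97M-V/def2-TZVP//B3LYP-D3(BJ)/def2-SVP in the gas phase, in free energy (low modes after Grimme, 1 atm), above the reactant at its lowest located minimum. Then there is the standard state. Switch it and the step shows a barrier of 8.1 kcal/mol at ωB97M-V/def2-TZVP//B3LYP-D3(BJ)/def2-SVP in the gas phase, in free energy (low modes after Grimme, 1 M), above the reactant at its lowest located minimum. At B3LYP-D3(BJ)/def2-SVP in the gas phase, free energy (low modes after Grimme, 1 M) in place of electronic energy moves the barrier, counted from the reactant at its lowest located minimum, by 0.6 kcal/mol: the two values count as about the same.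

Now the other question: from where do you count? The drawing has one molecule closing on itself, so no complex of two partners enters here. The minimum at the reactant end of the path is a starting point of its own. Taken from there, the calculation shows a barrier of 7.5 kcal/mol at ωB97M-V/def2-TZVP//B3LYP-D3(BJ)/def2-SVP in the gas phase, in electronic energy, above the minimum at the reactant end of the path.

Where does the step lead? The step has a reaction energy of -2.2 kcal/mol at B3LYP-D3(BJ)/def2-SVP in the gas phase, in electronic energy, between the minima at the two ends of the path. The step shows a reaction energy of -7.4 kcal/mol at ωB97M-V/def2-TZVP//B3LYP-D3(BJ)/def2-SVP in the gas phase, in electronic energy, between the minima at the two ends of the path.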